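`O=[N+]([O-])/[CH:5]=[CH:6]/[CH:3]=[CH2:8].CN(C)C(=O)C[CH:7]=[O:2]`

We begin with what the drawing gives us. In `O=[N+]([O-])/[CH:5]=[CH:6]/[CH:3]=[CH2:8]` the nitro group sits on C5, at one end of the four-carbon chain, and the other end, C8, is a methylene end carrying no group at all. The partner brings an aldehyde, C7 double-bonded to O2: in `CN(C)C(=O)C[CH:7]=[O:2]` the carbon next to C7 bears a dimethylcarbamoyl group, and in `Fc1ccc(C[CH:7]=[O:2])cc1` that same carbon bears a 4-fluorophenyl ring. That is our one change. It sits on the carbon next to C7, an atom that itself gains no bond.

Now we write out the whole step for the dimethylcarbamoyl member: `O=[N+]([O-])/[CH:5]=[CH:6]/[CH:3]=[CH2:8].CN(C)C(=O)C[CH:7]=[O:2]>>CN(C)C(=O)C[C@H:7]1[CH2:8][CH:3]=[CH:6][C@@H:5]([N+](=O)[O-])[O:2]1`. Reading across the arrow, C8-C7 forms and C5-O2 forms, and a six-membered ring closes through O2. C7-O2 drops to a single bond, C6-C5 drops to a single bond, C8-C3 drops to a single bond, and C3-C6 rises to a double bond. The 4-fluorophenyl member is drawn with the very same bond changes.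

Before any number, what should our change do? The forecaster reasoned that the nitro chain would be the electron-poor partner and that the aldehyde would act as the donor. It reasoned that a better donor aldehyde should have the lower barrier. The forecaster argued that the 4-fluorophenyl ring would donate mildly toward C7 and would offer stabilizing contact with the chain. The dimethylcarbamoyl group was expected to pull density away from O2 and to sit badly with positive character at C7. The forecaster concluded that the 4-fluorophenyl member would have the lower barrier, and it guessed a gap between the two.

The setting, unless another is named: electronic energy, ωB97M-V/def2-TZVP//B3LYP-D3(BJ)/def2-SVP, the gas phase, with a barrier measured from the separated molecules. On the ordering of the pair, the blind forecast that the 4-fluorophenyl member would have the lower barrier does not hold: the barrier in electronic energy above the separated molecules at ωB97M-V/def2-TZVP//B3LYP-D3(BJ)/def2-SVP in the gas phase for the dimethylcarbamoyl member, 23.3 kcal/mol, is lower than that for the 4-fluorophenyl member, 25.6 kcal/mol. Taken from one member to the other, the barrier in electronic energy above the separated molecules at ωB97M-V/def2-TZVP//B3LYP-D3(BJ)/def2-SVP in the gas phase of the 4-fluorophenyl member lies 2.3 kcal/mol above that of the dimethylcarbamoyl member. As to the size of that gap, the blind forecast of 2.0 kcal/mol for the gap by which the 4-fluorophenyl member would lie below the other, both barriers taken in electronic energy above the separated molecules at ωB97M-V/def2-TZVP//B3LYP-D3(BJ)/def2-SVP in the gas phase, came out 4.3 kcal/mol too large.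

Now we go to the transition states and take the bonds one at a time. The group stands next to C7. The bond to ask about is then C8-C7, and C5-O2 is the one to set beside it. How far has each bond come in each member? Bond orders are Wiberg bond orders in the IAO basis, at B3LYP-D3(BJ)/def2-SVP. At the transition state of the dimethylcarbamoyl member, C5-O2 is less advanced than C8-C7, and C8-C7 is further along than C5-O2 at the transition state of the 4-fluorophenyl member. Setting the two members side by side, the two members are about the same in the C8-C7 distance, the C5-O2 distance, the share of its change in bond order that C8-C7 has made and the share of its change in bond order that C5-O2 has made, all at the transition state.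

Where along the path do these saddle points sit? The transition state is central in both members. And where does each member end? We draw the six-membered product, and the reaction energy in electronic energy between the separate, relaxed molecules of the two sides at ωB97M-V/def2-TZVP//B3LYP-D3(BJ)/def2-SVP in the gas phase for the dimethylcarbamoyl member, -31.6 kcal/mol, is lower than that for the 4-fluorophenyl member, -29.8 kcal/mol. We close the board with a second view of the pair: the barrier in electronic energy above the separated molecules at B3LYP-D3(BJ)/def2-SVP in the gas phase for the dimethylcarbamoyl member, 16.3 kcal/mol, is lower than that for the 4-fluorophenyl member, 18.7 kcal/mol.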